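The reaction as drawn is `c1cccc2C(N(C(=O)c12)c1cc2N(C[C:2]#[CH:6])C(=O)[C@H](Oc2cc1F)C)=O.C1CCCC([N:9]=[N+:4]=[N-:7])C1>>O=C1c2c(cccc2)C(=O)N1c1c(cc2c(N(C(=O)[C@H](O2)C)C[c:2]2[n:9](C3CCCCC3)[n:4][n:7][cH:6]2)c1)F`. On the left stands the substrate, whose alkyne is terminal: C6 bears the hydrogen, and C2 bears a methylene group attached to the lactam nitrogen of the fused ring system. That ring system also carries a fluorine and a phthalimide group. Beside it stands the cyclohexyl azide, a chain of three nitrogens, N9, N4 and N7, with the cyclohexyl group on N9. On the right, C6-N7 and C2-N9 are new bonds. The product holds a five-membered triazole ring, with the methylene group and the cyclohexyl group on neighbouring ring atoms.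

This is a cycloaddition of an azide to a terminal alkyne that gives the 1,5-triazole.

The forecaster saw the structures, the changing bonds, the method and what was asked, and no number. The forecaster thought the alkyne only weakly activated, since its methylene group should withdraw mildly and offer no conjugation. It judged the cyclohexyl azide an ordinary alkyl azide. The forecaster reasoned that the barrier would be the usual high one, set mostly by bending the azide and the alkyne out of their linear shapes. The forecaster argued that contacts between the azide and the large substrate should be partly lost at the saddle point, and that this should add a little. The forecaster expected a small further penalty from the cyclohexyl group standing close to the substituted alkyne carbon. Both forming bonds were expected to be of like length. The forecaster reasoned that C2-N9 would join two substituted centres and should be the longer of the pair. C6-N7 should be somewhat shorter, because it would involve the open terminal carbon and the open end of the azide.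

The source of the energies and coordinates is a neural network potential, OrbMol v2. The potential mimics ωB97M-V/def2-TZVPD. Geometries and energies both include a correction from a small network trained on related steps at the potential's target DFT level. The scale is gas-phase electronic energy, from the partners' complex.

The calculation finds a barrier that comes to 24.6 kcal/mol. The blind guess of 25.0 kcal/mol for the barrier ended up 0.4 kcal/mol too high. The whole step carries a -68.8 kcal/mol reaction energy, between the two end minima. The barrier counts from a single arrangement and conformer of the partners, and a lower one may exist.

GFN2-xTB gave charges and Wiberg bond orders. The saddle point shows a C6-N7 bond order of 0.30 at the saddle point and a C2-N9 bond order of 0.23. The same structure shows a C6-C2 bond order of 2.57, an N9-N4 bond order of 1.50 and an N4-N7 bond order of 2.03.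

The lengths of the forming bonds remain. The product has C6-N7 of length 1.35 Å at the end of the path and C2-N9 measuring 1.35 Å at the product end of the path. Next comes C6-N7 measuring 2.08 Å at the saddle point. The forecast of 2.07 Å for C6-N7 ended up 0.01 Å too short. For C2-N9 the calculation shows C2-N9 of length 2.18 Å in the transition structure. The guess of 2.20 Å for C2-N9 turned out 0.02 Å too long.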